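`C[C:1](=O)[OH:7].CC1C[CH:6]1C`

Start with the ring of four reacting atoms at the saddle point, where all the bond changes sit: C1, C6, H6 and O7, in that order round the ring, in this reaction: `C[C:1](=O)[OH:7].CC1C[CH:6]1C>>CC1C[C:6]1(C)[C:1](C)=O.[OH2:7]`. A class here gathers steps in which the same bonds change; in this step a carbon-carbon bond forms, a hydrogen-oxygen bond forms, a carbon-hydrogen bond breaks and a carbon-oxygen bond breaks; its fellow members are steps that start from two molecules, from a public data set, recomputed here. Of a structure only the changing bonds, and which of them have an atom in common, decide on membership; 10 non-hydrogen atoms is the largest member's size.

Now the drawing, atom by atom. `C[C:1](=O)[OH:7]` is acetic acid: its carboxyl carbon C1 bears a methyl group, a doubly bonded oxygen and the hydroxyl oxygen O7, and O7 carries a hydrogen of its own. `CC1C[CH:6]1C` is a cyclopropane, a three-membered carbon ring made of a methylene and two neighbouring carbons that each bear a methyl group. C6 is one of those two methyl-bearing carbons, and H6 is the hydrogen on it. Besides H6 and its methyl group, C6 is bonded to the methylene and to the other methyl-bearing ring carbon.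

On the bonds, note the exchange of partners. The C6-H6 bond breaks and the C1-O7 bond breaks, while the C6-C1 bond forms and the H6-O7 bond forms. C6 trades H6 for C1, and O7 trades C1 for H6. The products are the ketone `C[C:1](=O)[C:6]1(C)CC1C`, whose C6 now bears an acetyl group and no hydrogen, and water, `[OH2:7]`, where O7 now bears the former H6 beside its own hydrogen.

In this class two molecules meet at the saddle point; its barriers here are measured from the separated molecules, at B3LYP-D3(BJ)/def2-SVP, on that level's own geometries and harmonic frequencies, each gas ideal at 1 atm, 298.15 K. To the electronic barrier are added the changes in zero-point energy and thermal enthalpy and the entropy term, which is minus the temperature times the change in entropy. In free energy the barrier of this step reads 79.7 kcal/mol, in electronic energy 70.0 kcal/mol: they differ by the correction, +9.7 kcal/mol. At the saddle point the two partners travel and tumble as one body; the free motion that is lost shows in the entropy term, +12.7 kcal/mol by itself. Four in five of 71 counted steps of the class show a correction from +6.4 kcal/mol to +9.4 kcal/mol, median +8.2 kcal/mol; this step's correction lies over that range. On a further step of the class add 8.2 kcal/mol to the electronic barrier and keep a margin of 1.8 kcal/mol: that held in at least four of five counted steps. Checked on this step itself: 78.2 kcal/mol from the rule, 79.7 kcal/mol from the calculation, a distance of 1.5 kcal/mol, inside the margin; the margin is the greater distance from the median to an end of the range, so a step past the end nearer the median may still fall inside it.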